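The forecaster could see what any chemist sees on a drawing: two structures, the bonds that change, the level and the medium. It could see no number from the calculation. The drawing is this: `[CH:8]#[N+:4][CH2-:9].COC(OC)[C:3]1=[CH:2]CCC1>>COC(OC)[C@:3]12CCC[C@H:2]1[CH:8]=[N:4][CH2:9]2`. The step drawn here, read from left to right, is a 1,3-dipolar cycloaddition of a nitrile ylide to an alkene. Partner A is `[CH:8]#[N+:4][CH2-:9]`, which bears N4, C8 and C9, and partner B is `COC(OC)[C:3]1=[CH:2]CCC1`, which bears C2 and C3.

Read the drawing from the left. In partner A, C8 is joined to N4 by a triple bond, N4 carries the plus charge and C9 carries the minus charge. Partner B is a five-membered carbon ring with one double bond. That double bond runs between C2 and C3. C3 carries the acetal group with its two methoxy groups, and C2 carries a hydrogen. The two new bonds are C8-C2 and C9-C3, C2-C3 drops to a single bond, and N4-C8 drops to a double bond. The product has a new five-membered ring fused onto the old carbon ring.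

The forecaster reasoned that partner A is among the most reactive dipoles and expected that to keep the barrier down. It thought that C9 must approach a carbon already carrying the acetal group and two ring carbons, and that this should push the barrier up somewhat. The forecaster judged that C8-C2 joins the more open end of the dipole to the secondary alkene carbon, so that bond should be the shorter of the two. It expected C9-C3 to stay well behind, with the groups on C3 pushing the methylene end outward. The forecaster concluded that with both new bonds still long the transition state should lie early on the path.

The saddle point in the calculation has a single imaginary frequency of 389i cm-1, and the path runs in one stage. Take C8-C2 now. The optimised structure has C8-C2 measuring 2.43 Å at the transition state. The forecast of 2.20 Å for C8-C2 came out 0.23 Å too short. For the other new bond, the same structure has C9-C3 measuring 2.48 Å. The forecast of 2.70 Å for C9-C3 came out 0.22 Å too long. C8-C2 at the transition state, 2.43 Å, is shorter than C9-C3, 2.48 Å. The finished ring has C8-C2 measuring 1.51 Å at the product end of the path and C9-C3 measuring 1.56 Å.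

Next comes the bonding itself: the bond orders are of Wiberg's kind, in the IAO basis and the charges are IAO charges, at B3LYP-D3(BJ)/def2-SVP. The saddle point carries a C8-C2 bond order of 0.24 at the transition state and a C9-C3 bond order of 0.22. On average the two forming bonds stand at 24% of their change in bond order. The blind forecast that the transition state would be early holds: this is an early transition state. C8-C2 and C9-C3 are about equally far along at the transition state, and the structure has a synchronicity of 0.97 at the transition state. Inside the two partners, the calculation shows a C2-C3 bond order of 1.61 at the transition state and an N4-C9 bond order of 1.47. Charge moves between the two molecules as well: partner A has given up 0.08 e of charge at the transition state, and partner B has taken up 0.08 e of charge at the transition state.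

Now the cost of getting there. Energies are given in electronic energy at ωB97M-V/def2-TZVP//B3LYP-D3(BJ)/def2-SVP in the gas phase and a barrier is counted from the separated molecules, unless something else is named. One way to split the climb is into bending each partner into shape and then letting the two interact: the 10.6 kcal/mol of electronic energy to distort partner A, the 10.5 kcal/mol of electronic energy to distort partner B and the electronic interaction energy of -14.1 kcal/mol between them add up to the barrier of 7.0 kcal/mol in electronic energy above the separated molecules at B3LYP-D3(BJ)/def2-SVP in the gas phase. For the whole step, the calculation arrives at a reaction energy of -76.9 kcal/mol in electronic energy between the separate, relaxed molecules of the two sides at ωB97M-V/def2-TZVP//B3LYP-D3(BJ)/def2-SVP in the gas phase. The climb comes out as a barrier of 10.6 kcal/mol in electronic energy above the separated molecules at ωB97M-V/def2-TZVP//B3LYP-D3(BJ)/def2-SVP in the gas phase. The blind forecast of 11.0 kcal/mol for the barrier in electronic energy above the separated molecules at ωB97M-V/def2-TZVP//B3LYP-D3(BJ)/def2-SVP in the gas phase came out 0.4 kcal/mol too high, which counts as a hit.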